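`N#C/[CH:7]=[CH:1]\[CH:4]=[CH2:8].C/[CH:6]=[CH:5]/[N+](=O)[O-]`

Two bonds have to form here: C8-C5 and C7-C6. The drawn structures also show C5-C6, C1-C7 and C8-C4 each dropping to a single bond, while C4-C1 rises to a double bond. The diene `[CH2:8]=[CH:4]/[CH:1]=[CH:7]\C#N` carries the cyano group on C7 and ends in the methylene carbon C8. Its partner `C/[CH:6]=[CH:5]/[N+](=O)[O-]` has the methyl group on C6 and the nitro group on C5. In the product `C[C@H:6]1[C@H:7](C#N)[CH:1]=[CH:4][CH2:8][C@@H:5]1[N+](=O)[O-]`, C8 is bonded to the nitro-bearing C5 and C7 to the methyl-bearing C6. That closes a six-membered ring, with its one double bond between C1 and C4.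

At the saddle point the reacting atoms form a ring of six atoms, and the shape is exo. The saddle point and the minima on both sides were optimised at B3LYP-D3(BJ)/def2-SVP; each other level below is a single point on those geometries. How high is the barrier at the level of the optimisation? What is the reaction energy there? And what number does each other level give for this saddle point?

Unless something else is named, an energy here is an electronic energy at B3LYP-D3(BJ)/def2-SVP in the gas phase, and a barrier is counted from the separated molecules. For the barrier, the calculation finds a barrier of 18.6 kcal/mol in electronic energy above the separated molecules at B3LYP-D3(BJ)/def2-SVP in the gas phase. The overall change comes with a -41.1 kcal/mol reaction energy in electronic energy between the separate, relaxed molecules of the two sides at B3LYP-D3(BJ)/def2-SVP in the gas phase.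

Basis set next, functional kept. That single point gives a barrier of 23.1 kcal/mol in electronic energy above the separated molecules at B3LYP-D3(BJ)/def2-TZVP//B3LYP-D3(BJ)/def2-SVP in the gas phase. Its counterpart for the overall change is a -33.6 kcal/mol reaction energy in electronic energy between the separate, relaxed molecules of the two sides at B3LYP-D3(BJ)/def2-TZVP//B3LYP-D3(BJ)/def2-SVP in the gas phase. Set against B3LYP-D3(BJ)/def2-SVP, B3LYP-D3(BJ)/def2-TZVP//B3LYP-D3(BJ)/def2-SVP raises the barrier, counted from the separated molecules, by 4.5 kcal/mol, both in electronic energy in the gas phase.

Now a new functional on the basis set of the optimisation. This single point yields a barrier of 17.2 kcal/mol in electronic energy above the separated molecules at PBE0-D3(BJ)/def2-SVP//B3LYP-D3(BJ)/def2-SVP in the gas phase, and beside it stands a -51.0 kcal/mol reaction energy in electronic energy between the separate, relaxed molecules of the two sides at PBE0-D3(BJ)/def2-SVP//B3LYP-D3(BJ)/def2-SVP in the gas phase. Set against B3LYP-D3(BJ)/def2-SVP, PBE0-D3(BJ)/def2-SVP//B3LYP-D3(BJ)/def2-SVP lowers the barrier, counted from the separated molecules, by 1.4 kcal/mol, both in electronic energy in the gas phase.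

Another functional on that basis set. Here the calculation has a barrier of 22.9 kcal/mol in electronic energy above the separated molecules at ωB97X-D/def2-SVP//B3LYP-D3(BJ)/def2-SVP in the gas phase, and for the overall change a -49.9 kcal/mol reaction energy in electronic energy between the separate, relaxed molecules of the two sides at ωB97X-D/def2-SVP//B3LYP-D3(BJ)/def2-SVP in the gas phase. Set against B3LYP-D3(BJ)/def2-SVP, ωB97X-D/def2-SVP//B3LYP-D3(BJ)/def2-SVP raises the barrier, counted from the separated molecules, by 4.3 kcal/mol, both in electronic energy in the gas phase.

One level remains: a new functional on the basis set of the first single point. It comes out with a barrier of 24.3 kcal/mol in electronic energy above the separated molecules at M06-2X/def2-TZVP//B3LYP-D3(BJ)/def2-SVP in the gas phase, and with a -42.4 kcal/mol reaction energy in electronic energy between the separate, relaxed molecules of the two sides at M06-2X/def2-TZVP//B3LYP-D3(BJ)/def2-SVP in the gas phase. Set against B3LYP-D3(BJ)/def2-SVP, M06-2X/def2-TZVP//B3LYP-D3(BJ)/def2-SVP raises the barrier, counted from the separated molecules, by 5.7 kcal/mol, both in electronic energy in the gas phase.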